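The step is drawn as `COC(=O)O[c:8]1nc[cH:6][n:9][n:4]1.Clc1cccc([C:1]#[CH:2])c1>>COC(=O)O[c:8]1nc[cH:6][cH:2][c:1]1-c1cccc(Cl)c1.[N:9]#[N:4]`. In the six-membered ring of the left-hand molecule, C8 carries the methyl carbonate group through an oxygen atom and is bonded to N4. C6 carries a hydrogen atom and is bonded to N9, and N4 and N9 are bonded to each other. In the alkyne, C1 carries the chlorophenyl ring and C2 carries a hydrogen atom. The drawing asks for two new bonds, C8-C1 and C6-C2. It also asks for the loss of C8-N4 and N9-C6, and N4 and N9 leave the ring as dinitrogen.

As drawn, from left to right, this step is a Diels-Alder reaction of a triazine or pyridazine with an alkyne in which dinitrogen leaves in the same kinetic step. From the saddle point the path followed at this level leads down to the aromatic ring and dinitrogen and passes the bicyclic adduct's geometry without stopping at a minimum.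

How high is the barrier at this saddle point? Which number does it carry in each kind of energy, and what becomes of that number when the count starts from another point on the path?

Unless something else is named, barriers are counted from the separated molecules and given in electronic energy, in the gas phase, at ωB97M-V/def2-TZVP//B3LYP-D3(BJ)/def2-SVP. In the calculation, the saddle point has a 23.1 kcal/mol barrier above the separated molecules, in electronic energy at ωB97M-V/def2-TZVP//B3LYP-D3(BJ)/def2-SVP in the gas phase.

Zero-point energy is the vibrational energy that a molecule retains even in its lowest vibrational state. With this term included, the saddle point has a 23.7 kcal/mol barrier above the separated molecules, in electronic energy with zero-point energy at ωB97M-V/def2-TZVP//B3LYP-D3(BJ)/def2-SVP in the gas phase. At B3LYP-D3(BJ)/def2-SVP in the gas phase, electronic energy with zero-point energy in place of electronic energy moves the barrier, counted from the separated molecules, by 0.6 kcal/mol: the two values count as about the same. Enthalpy is the next kind of energy, and it gives a 23.2 kcal/mol barrier above the separated molecules, in enthalpy at ωB97M-V/def2-TZVP//B3LYP-D3(BJ)/def2-SVP in the gas phase. At B3LYP-D3(BJ)/def2-SVP in the gas phase, enthalpy in place of electronic energy moves the barrier, counted from the separated molecules, by 0.1 kcal/mol: the two values count as about the same. The next kind is free energy, with a 38.2 kcal/mol barrier above the separated molecules, in free energy (harmonic, 1 atm) at ωB97M-V/def2-TZVP//B3LYP-D3(BJ)/def2-SVP in the gas phase. At B3LYP-D3(BJ)/def2-SVP in the gas phase, free energy (harmonic, 1 atm) in place of electronic energy raises the barrier, counted from the separated molecules, by 15.1 kcal/mol. The treatment of the low modes is the next choice, and the saddle point then has a 38.9 kcal/mol barrier above the separated molecules, in free energy (low modes after Grimme, 1 atm) at ωB97M-V/def2-TZVP//B3LYP-D3(BJ)/def2-SVP in the gas phase. A change of standard state gives a 36.3 kcal/mol barrier above the separated molecules, in free energy (harmonic, 1 M) at ωB97M-V/def2-TZVP//B3LYP-D3(BJ)/def2-SVP in the gas phase, and with both choices made the value is a 37.0 kcal/mol barrier above the separated molecules, in free energy (low modes after Grimme, 1 M) at ωB97M-V/def2-TZVP//B3LYP-D3(BJ)/def2-SVP in the gas phase.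

Every value so far starts from the separated molecules. The two partners also form a complex, and this minimum at the reactant end of the path is a second starting point. Counted from it, the saddle point has a 30.0 kcal/mol barrier above the complex of the two partners, in electronic energy at ωB97M-V/def2-TZVP//B3LYP-D3(BJ)/def2-SVP in the gas phase. The same start, taken in free energy, gives a 31.7 kcal/mol barrier above the complex of the two partners, in free energy (low modes after Grimme, 1 M) at ωB97M-V/def2-TZVP//B3LYP-D3(BJ)/def2-SVP in the gas phase. Counted from the complex of the two partners the barrier in electronic energy at B3LYP-D3(BJ)/def2-SVP in the gas phase is 10.8 kcal/mol higher than counted from the separated molecules. The depth of the complex is no sharp number here: in a double-zeta basis close partners borrow each other's basis functions, and that lowers both the complex and the transition state by a few kcal/mol against the separated molecules.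

The path ends with a reaction energy of -92.2 kcal/mol between the minima at the two ends of the path, in electronic energy at B3LYP-D3(BJ)/def2-SVP in the gas phase. It also has a reaction energy of -96.7 kcal/mol between the minima at the two ends of the path, in electronic energy at ωB97M-V/def2-TZVP//B3LYP-D3(BJ)/def2-SVP in the gas phase.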